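At the top of the climb, how much of the new ring is really there?

Here is the step as drawn: `[CH:3]#[N+:8][NH-:2].N#CC[C:4]1=[CH:6]CCCC1>>N#CC[C@@:4]12CCCC[C@@H:6]1[CH:3]=[N:8][NH:2]2`.

As drawn, from left to right, this step is a 1,3-dipolar cycloaddition of a nitrile imine to an alkene. Partner A is `[CH:3]#[N+:8][NH-:2]`, which bears N2, C3 and N8, and partner B is `N#CC[C:4]1=[CH:6]CCCC1`, which bears C4 and C6.

Read the drawing bond by bond. Two bonds form, C3-C6 and N2-C4, and they close a new five-membered ring fused to the six-membered carbon ring of partner B. C6-C4 drops to a single bond. C3-N8 is drawn triple on the left and double on the right, and N8-N2 is drawn single on both sides. C4 carries the methylene arm with the cyano group, while C6, C3 and N2 each carry one hydrogen.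

What do the two new contacts look like at the saddle point? The optimised structure has lengths of 2.25 Å for C3-C6 and 2.43 Å for N2-C4 at the transition state. The closed ring has C3-C6 measuring 1.52 Å at the product end of the path and N2-C4 measuring 1.48 Å.

For the next question, the bond orders are of Wiberg's kind, in the IAO basis and the charges are IAO charges, at B3LYP-D3(BJ)/def2-SVP. How far has each new bond come? The bond order of C3-C6 at the transition state, 0.29, is larger than that of N2-C4, 0.21. C3-C6 has covered 29% of the way to its product bond order at the transition state, and N2-C4 has covered 21% of the way to its product bond order. On average the two forming bonds stand at 25% of their change in bond order, and the structure has a synchronicity of 0.84 at the transition state.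

What has become of the old bonds at that point? The calculation has C3-N8 with a bond order of 2.11 at the transition state, C6-C4 with a bond order of 1.60 and N8-N2 with a bond order of 1.46.

Where does this structure lie between the two ends? The saddle point is early, and the path has a single stage.

Which partner gives electrons to the other? The gap from the HOMO of partner A to the LUMO of partner B at B3LYP-D3(BJ)/def2-SVP, 6.4 eV, and the gap from the HOMO of partner B to the LUMO of partner A at B3LYP-D3(BJ)/def2-SVP, 6.3 eV, are about the same. The two partners carry a net charge of -0.01 e on partner A at the transition state and a net charge of 0.01 e on partner B at the transition state.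

Now for the height of the climb. Unless the sentence names something else, read every energy as electronic energy at ωB97M-V/def2-TZVP on geometries from B3LYP-D3(BJ)/def2-SVP in the gas phase and every barrier as measured from the complex of the two partners. The calculation gives a barrier that comes to 14.8 kcal/mol in electronic energy above the complex of the two partners at ωB97M-V/def2-TZVP//B3LYP-D3(BJ)/def2-SVP in the gas phase.

And where does the step end? The closed ring comes out with a reaction energy of -60.1 kcal/mol in electronic energy between the minima at the two ends of the path at ωB97M-V/def2-TZVP//B3LYP-D3(BJ)/def2-SVP in the gas phase.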